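How high is the barrier for this transfer of two hydrogens, `F[C:13]1=[CH:6][CH2:9][CH2:5][CH:10]=[CH:12]1.CN1C(=O)[CH:4]=[CH:11]C1=O>>F[c:13]1[cH:6][cH:9][cH:5][cH:10][cH:12]1.CN1C(=O)[CH2:4][CH2:11]C1=O`, and how much does that figure change from one setting of the calculation to another?

H9-C4 and H5-C11 are the two bonds that have to form, and H9-C9 and C5-H5 are the two that have to break. Hold those four labels against the drawing and the step comes into view. On the left of the arrow stands a six-membered ring with fluorine on C13. C9 and C5 are its two saturated carbons, bonded to each other, and each carries one of the hydrogens that leave. Beside it stands the maleimide, a five-membered ring with a methyl group on nitrogen, and its C4-C11 double bond lies between the two carbonyl groups. H9 leaves C9 and ends on C4. H5 leaves C5 and ends on C11.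

Now go round each ring and do the bookkeeping. In the maleimide, C4-C11 drops to a single bond, and the product is the succinimide, with one added hydrogen on each of C4 and C11. The six-membered ring has to become a benzene ring. In the reactant its double bonds are C13-C6 and C10-C12, joined through the single bond C12-C13, and these make up the diene. C9-C5 gains double-bond character. C9-C6 and C5-C10 gain double-bond character too, as does C12-C13. C13-C6 and C10-C12 lose double-bond character. Every ring bond changes its order, and all six are bonds of the fluorobenzene ring in the product. The carbon-fluorine bond is untouched, as are the carbonyl groups and the methyl group on nitrogen. The carbon skeletons of both molecules stay as drawn, and only the two hydrogens change partners.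

No structure was relaxed in a solvent: each number there rests on single points at the gas-phase geometries and is set against the gas phase; energies are electronic, at B3LYP-D3(BJ)/def2-SVP, the barrier counted from the complex of the two partners; 0.5 kcal/mol or less counts as about the same. In the calculation, the transfer of H9 and H5 has a barrier of 24.7 kcal/mol in the gas phase. The conductor-like model lowers the barrier by 1.7 kcal/mol in acetonitrile and lowers it by 0.9 kcal/mol in toluene. SMD lowers the barrier by 1.4 kcal/mol in acetonitrile and lowers it by 0.4 kcal/mol in toluene: the second counts as about the same as in the gas phase. The conductor-like model and SMD lie within 0.5 kcal/mol of each other in the barrier, for each solvent. By charge is meant the IAO charge. The named atoms are the ring carbons C5, C6, C9, C10, C12 and C13 of the diene, the alkene carbons C4 and C11 of the maleimide, and the hydrogens H9 and H5; at them H9-C4 and H5-C11 form, H9-C9 and C5-H5 break, and C9-C5, C9-C6, C5-C10, C12-C13, C4-C11, C10-C12 and C13-C6 change their order. Signs aside, the named atoms bear about as much charge at the transition state as at the reactant end of the path. Of every 100 steps computed alike whose named atoms bear about as much charge, signs aside, at the transition state, acetonitrile in the conductor-like model lowers the barrier in 46, leaves it about the same in 36 and raises it in 18: this step is one of the 46 with the lower barrier; in SMD acetonitrile lowers this step's barrier. On the same geometries the more reliable ωB97M-V/def2-TZVP gives this step a gas-phase barrier of 33.4 kcal/mol.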